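The forecaster's first thought on seeing `C[c:2]1[n:6][n:7][cH:11][n:9][n:3]1.C[C:1]#[CH:8]>>C[C@:2]12[N:6]=[N:7][C@H:11]([N:9]=[N:3]1)[C:1](C)=[CH:8]2` was that the low-lying empty orbital of the ring should accept density from the filled orbital of the triple bond. The step drawn here, read from left to right, is a Diels-Alder reaction of an azine with an alkyne. Partner A is `C[c:2]1[n:6][n:7][cH:11][n:9][n:3]1`, which bears C2, N3, N6, N7, N9 and C11, and partner B is `[CH:8]#[C:1]C`, which bears C1 and C8.

Reading the drawing: partner A is a six-membered ring with four nitrogens. On that ring C2 carries a methyl group and C11 carries a hydrogen. In partner B, C1 carries the methyl group and C8 is the terminal carbon with its hydrogen. Two bonds form, C2-C8 and C11-C1. Methyl-bearing C2 meets the bare alkyne end, and bare C11 meets the methyl-bearing alkyne carbon. In the drawn product N3-N9 and N6-N7 rise to double bonds, C2-N3, C2-N6, N9-C11 and N7-C11 drop to single bonds, and C8-C1 ends as a double bond.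

The forecaster reasoned that the terminal carbon C8 would hold the larger share of the filled orbital and would be the open end of the alkyne. It expected that end to bond earliest and most fully. C2-C8 was therefore expected to be the shorter forming bond, with C11-C1 trailing it. For the height of the step, an unactivated alkyne was thought to be a sluggish partner. The forecaster reasoned that the methyl group on C2 should blunt the electrophilicity of the ring a little. Both points should push the barrier up. The step should run strongly downhill, and the forecaster concluded that the transition state should not be late. The forecaster judged that the forming bonds would still be long and the ring already puckering at the saddle point. It concluded that the transition state would be central.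

Now the calculation. The saddle point carries a single imaginary frequency of 479i cm-1. C2-C8 makes up 50% of the stretching of the two forming bonds in the imaginary mode, and C11-C1 makes up 50% of the stretching of the two forming bonds in the imaginary mode. Start with the bond at the methyl-bearing ring carbon: the optimised structure has C2-C8 at 2.14 Å at the transition state, against C2-C8 at 1.49 Å at the product end of the path. The blind forecast of 2.18 Å for C2-C8 at the transition state is 0.04 Å longer than the calculated value and counts as a hit. For the other forming bond the structure has C11-C1 at 2.22 Å, against C11-C1 at 1.50 Å at the product end of the path. The blind forecast of 2.42 Å for C11-C1 at the transition state is 0.20 Å longer than the calculated value. C2-C8 at the transition state, 2.14 Å, is shorter than C11-C1, 2.22 Å.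

Next, how far the bonds have come. By bond order is meant the Wiberg bond order in the IAO basis, by charge the IAO charge, at B3LYP-D3(BJ)/def2-SVP. With that, the two new bonds show C2-C8 with a bond order of 0.34 at the transition state and C11-C1 with a bond order of 0.30. The ring bonds at C2 stand at C2-N3 with a bond order of 1.22 and C2-N6 with a bond order of 1.22. Those at C11 stand at N9-C11 with a bond order of 1.27 and N7-C11 with a bond order of 1.27. The nitrogen pairs show N3-N9 with a bond order of 1.59 and N6-N7 with a bond order of 1.59, and the alkyne carbons are joined by C8-C1 with a bond order of 2.47. C2-C8 has made 33% of its change in bond order, and C11-C1 has made 29% of its change in bond order. On average the two forming bonds stand at 31% of their change in bond order, with a synchronicity of 0.94 at the transition state. The blind forecast that the transition state would be central does not hold: this is an early transition state. The path has a single stage.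

Then the charge between the two molecules. Partner A has taken up 0.10 e of charge at the transition state, and partner B has given up 0.10 e of charge at the transition state. At the alkyne terminus the calculation goes from a charge of -0.26 e on C8 at the reactant end of the path to a charge of -0.20 e on C8 at the transition state.

Energies now. The level is ωB97M-V/def2-TZVP//B3LYP-D3(BJ)/def2-SVP in the gas phase, the energies are given in electronic energy and a barrier is counted from the complex of the two partners, unless something else is named. End to end, the step comes to a -33.7 kcal/mol reaction energy at ωB97M-V/def2-TZVP//B3LYP-D3(BJ)/def2-SVP in the gas phase, in electronic energy, between the minima at the two ends of the path. For the cost of reaching the saddle point, the electronic distortion energy of partner A at B3LYP-D3(BJ)/def2-SVP in the gas phase, 19.1 kcal/mol, is larger than that of partner B, 11.0 kcal/mol. The 19.1 kcal/mol of electronic energy to distort partner A, the 11.0 kcal/mol of electronic energy to distort partner B and the electronic interaction energy of -15.9 kcal/mol between them add up to the barrier of 14.2 kcal/mol in electronic energy above the separated molecules at B3LYP-D3(BJ)/def2-SVP in the gas phase. The height of the step from the complex comes out as a 23.0 kcal/mol barrier at ωB97M-V/def2-TZVP//B3LYP-D3(BJ)/def2-SVP in the gas phase, in electronic energy, above the complex of the two partners. The blind forecast of 23.0 kcal/mol for the barrier in electronic energy above the complex of the two partners at ωB97M-V/def2-TZVP//B3LYP-D3(BJ)/def2-SVP in the gas phase is exactly the calculated value and counts as a hit.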